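Begin with the ring in which the bonds change: at the saddle point of `CC[N:3]=[N+:6]=[N-:5].C[C:2]#[C:9]c1ccco1>>CC[n:3]1[n:6][n:5][c:9](-c2ccco2)[c:2]1C` the reacting atoms form a ring of five atoms, N3, N6, N5, C9 and C2.

The step drawn here, read from left to right, is a 1,3-dipolar cycloaddition of an azide to an alkyne.

What can you read off the drawing before any energy enters? On the left, the azide is a chain of three nitrogens. N3 carries the ethyl group, N6 in the middle has the formal plus charge and N5 at the end has the formal minus charge. N3-N6 and N6-N5 are drawn as double bonds. In the other molecule, C2-C9 is drawn as a triple bond, with a methyl group on C2 and the furan ring on C9. Which atoms meet? The new bonds are N3-C2 and N5-C9, and you can check them on the right-hand side, where the ethyl group on N3 stands next to the methyl group on C2. The furan ring stays attached to C9 as drawn.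

The saddle point and the minima on both sides were optimised at B3LYP-D3(BJ)/def2-SVP. Every other level you meet today is a single point on those geometries. That leaves two questions for you. How high is the barrier at each level? And how far does the number differ from one level to the next?

The level is B3LYP-D3(BJ)/def2-SVP in the gas phase, the energies are given in electronic energy and a barrier is counted from the separated molecules, unless something else is named. What does the optimisation level itself give? The calculation yields a barrier of 15.9 kcal/mol in electronic energy above the separated molecules at B3LYP-D3(BJ)/def2-SVP in the gas phase. Now the single points. The first brings a barrier of 22.0 kcal/mol in electronic energy above the separated molecules at B3LYP/6-31G(d)//B3LYP-D3(BJ)/def2-SVP in the gas phase. The second brings a barrier of 20.8 kcal/mol in electronic energy above the separated molecules at M06-2X/6-311+G(d,p)//B3LYP-D3(BJ)/def2-SVP in the gas phase. The third brings a barrier of 19.4 kcal/mol in electronic energy above the separated molecules at ωB97X-D/def2-SVP//B3LYP-D3(BJ)/def2-SVP in the gas phase.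

What about the far end of the path? Take the levels in the same sequence. You start with a reaction energy that comes to -75.0 kcal/mol in electronic energy between the separate, relaxed molecules of the two sides at B3LYP-D3(BJ)/def2-SVP in the gas phase. Next stands a reaction energy that comes to -68.2 kcal/mol in electronic energy between the separate, relaxed molecules of the two sides at B3LYP/6-31G(d)//B3LYP-D3(BJ)/def2-SVP in the gas phase. Then comes a reaction energy that comes to -75.0 kcal/mol in electronic energy between the separate, relaxed molecules of the two sides at M06-2X/6-311+G(d,p)//B3LYP-D3(BJ)/def2-SVP in the gas phase. The last entry is a reaction energy that comes to -82.5 kcal/mol in electronic energy between the separate, relaxed molecules of the two sides at ωB97X-D/def2-SVP//B3LYP-D3(BJ)/def2-SVP in the gas phase.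

Back to the barrier, then, and to the second question. How far does each single point stand from the level of the geometry? Go through them once more, in the same sequence. Set against B3LYP-D3(BJ)/def2-SVP, B3LYP/6-31G(d)//B3LYP-D3(BJ)/def2-SVP raises the barrier, counted from the separated molecules, by 6.1 kcal/mol; both barriers are in electronic energy in the gas phase. Set against B3LYP-D3(BJ)/def2-SVP, M06-2X/6-311+G(d,p)//B3LYP-D3(BJ)/def2-SVP raises the barrier, counted from the separated molecules, by 4.9 kcal/mol; both barriers are in electronic energy in the gas phase. Set against B3LYP-D3(BJ)/def2-SVP, ωB97X-D/def2-SVP//B3LYP-D3(BJ)/def2-SVP raises the barrier, counted from the separated molecules, by 3.5 kcal/mol; both barriers are in electronic energy in the gas phase.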